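`C/[N+:9]([CH2-:2])=[CH:8]/C.C/[CH:7]=[CH:6]\OC(F)(F)F`

Both reactions start from `C/[N+:9]([CH2-:2])=[CH:8]/C`, and in both the other partner is an alkene with a methyl group on C7. Which bonds change as drawn? C8-C6 and C2-C7 form in the same step. C8-N9 drops to a single bond, and C6-C7 drops to a single bond. Each product is a ring of five atoms that holds N9.

What is changed? One group, and it stands on C6, an atom that gains a bond. The trifluoromethoxy member runs as `C/[N+:9]([CH2-:2])=[CH:8]/C.C/[CH:7]=[CH:6]\OC(F)(F)F>>C[N:9]1[CH2:2][C@@H:7](C)[C@@H:6](OC(F)(F)F)[C@H:8]1C`. The cyanomethyl member runs as `C/[N+:9]([CH2-:2])=[CH:8]/C.C/[CH:7]=[CH:6]\CC#N>>C[N:9]1[CH2:2][C@@H:7](C)[C@@H:6](CC#N)[C@H:8]1C`.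

What does this one group do to the barrier? Unless something else is named, an energy here is an electronic energy at ωB97M-V/def2-TZVP on geometries from B3LYP-D3(BJ)/def2-SVP in the gas phase and a barrier is counted from the separated molecules. In the calculation, going from the trifluoromethoxy member to the cyanomethyl member lowers the barrier in electronic energy above the separated molecules at ωB97M-V/def2-TZVP//B3LYP-D3(BJ)/def2-SVP in the gas phase by 2.4 kcal/mol, from 2.3 kcal/mol to -0.1 kcal/mol.

Now the transition states. The charges are IAO charges and the bond orders are of Wiberg's kind, in the IAO basis, at B3LYP-D3(BJ)/def2-SVP. C6 carries the group, and C8-C6 is the new bond at that atom, so this bond comes up for inspection, with C2-C7 beside it. What lengths do the two bonds have at the saddle point? C2-C7 at the transition state of the trifluoromethoxy member, 2.40 Å, is shorter than C8-C6, 2.51 Å. Turning to the other member, C2-C7 at the transition state of the cyanomethyl member, 2.43 Å, is shorter than C8-C6, 2.49 Å.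

How far has each bond come in its own member? C2-C7 and C8-C6 are about equally far along at the transition state of the trifluoromethoxy member, and C2-C7 and C8-C6 are about equally far along at the transition state of the cyanomethyl member. Along the whole path, the transition state is early in both members.

What do the reacting atoms carry at this point? Much of the answer is short: the two members are about the same in the C8-C6 distance, the charge on C8, the charge on C2 and the charge on C7, all at the transition state. C6, the atom with the changed group, remains to be looked at, and there the charge on C6 at the transition state of the trifluoromethoxy member, -0.03 e, is more positive than that at the transition state of the cyanomethyl member, -0.19 e.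

Where does the step end? For the two ring products, the reaction energy in electronic energy between the separate, relaxed molecules of the two sides at ωB97M-V/def2-TZVP//B3LYP-D3(BJ)/def2-SVP in the gas phase for the trifluoromethoxy member, -71.4 kcal/mol, and that for the cyanomethyl member, -71.1 kcal/mol, are about the same.

How do the two barriers stand with the method that supplied the geometries? The barrier in electronic energy above the separated molecules at B3LYP-D3(BJ)/def2-SVP in the gas phase for the cyanomethyl member, -3.5 kcal/mol, is lower than that for the trifluoromethoxy member, -1.7 kcal/mol.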